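`[CH2:7]=[CH:9][CH:1]=[CH2:5].Fc1cc(F)cc(C[CH:4]=[O:3])c1`

Let us start with what the drawing gives us. Here is the pairing with hydrogen on C5: `[CH2:7]=[CH:9][CH:1]=[CH2:5].Fc1cc(F)cc(C[CH:4]=[O:3])c1>>Fc1cc(F)cc(C[C@H:4]2[CH2:7][CH:9]=[CH:1][CH2:5][O:3]2)c1`. The diene `[CH2:7]=[CH:9][CH:1]=[CH2:5]` offers its ends C7 and C5, and the aldehyde `Fc1cc(F)cc(C[CH:4]=[O:3])c1` offers C4 and O3, with a methylene group on C4 that leads to a ring bearing two fluorines. Two bonds form, C7-C4 and C5-O3, and the product `Fc1cc(F)cc(C[C@H:4]2[CH2:7][CH:9]=[CH:1][CH2:5][O:3]2)c1` has a ring of six atoms. Around that ring C9-C1 rises to a double bond, and C7-C9, C1-C5 and C4-O3 drop to single bonds.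

Now we change one thing. In `O=[N+]([O-])/[CH:5]=[CH:1]/[CH:9]=[CH2:7]` a nitro group replaces that hydrogen on C5. The group sits directly on an atom that gains a bond: C5 is the carbon that closes onto O3. The aldehyde stays as it was.

What would we make of that from the structures alone? The forecaster reasoned that a nitro group would pull density out of the diene. It reasoned that the nitro diene could then engage the oxygen lone pair of the carbonyl in the inverse sense. The forecaster expected the hydrogen member to rely on a weaker interaction with the carbonyl. The forecaster concluded that the nitro member would have the lower barrier. It judged that the gap would be kept in check because the aldehyde would itself be electron-poor.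

Here the level is ωB97M-V/def2-TZVP//B3LYP-D3(BJ)/def2-SVP in the gas phase, energies are told in electronic energy and a barrier is measured from the separated molecules, save where something else is named. The blind forecast that the nitro member would have the lower barrier does not hold: the barrier in electronic energy above the separated molecules at ωB97M-V/def2-TZVP//B3LYP-D3(BJ)/def2-SVP in the gas phase for the hydrogen member, 23.6 kcal/mol, is lower than that for the nitro member, 25.4 kcal/mol. On the size of the gap, the blind forecast of 2.0 kcal/mol for the gap by which the nitro member would lie below the other, both barriers taken in electronic energy above the separated molecules at ωB97M-V/def2-TZVP//B3LYP-D3(BJ)/def2-SVP in the gas phase, came out 3.8 kcal/mol too large. For the two members side by side, the barrier in electronic energy above the separated molecules at ωB97M-V/def2-TZVP//B3LYP-D3(BJ)/def2-SVP in the gas phase of the nitro member lies 1.8 kcal/mol above that of the hydrogen member.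

Next we look at the transition states on our board. By bond order is meant the Wiberg bond order in the IAO basis, by charge the IAO charge, at B3LYP-D3(BJ)/def2-SVP. Each one is endo, and its reacting atoms form a ring of six atoms. The nitro group stands on C5. The bond to ask about now is C5-O3, then C7-C4 at the other end of the diene. At the transition state of the nitro member, C5-O3 is less advanced than C7-C4. Across the pair, the two members are about the same in the share of its change in bond order that C7-C4 has made, the share of its change in bond order that C5-O3 has made, the charge on C4 and the charge on O3, all at the transition state.

Now we come back to the atom that carries the group. The charge on C5 at the transition state of the nitro member, 0.03 e, is more positive than that at the transition state of the hydrogen member, -0.12 e. At C7 we find a charge of -0.29 e on C7 at the transition state of the hydrogen member, and the other member has a charge of -0.27 e on C7 at the transition state of the nitro member. Where along the path do these saddle points stand? The transition state is central in both members.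

Then we come to the end of the step, with `O=[N+]([O-])[C@H]1C=CC[C@@H](Cc2cc(F)cc(F)c2)O1` as the nitro product. The reaction energy in electronic energy between the separate, relaxed molecules of the two sides at ωB97M-V/def2-TZVP//B3LYP-D3(BJ)/def2-SVP in the gas phase for the nitro member, -30.5 kcal/mol, is lower than that for the hydrogen member, -29.3 kcal/mol. For the geometry calculation itself, the barrier in electronic energy above the separated molecules at B3LYP-D3(BJ)/def2-SVP in the gas phase for the nitro member, 18.9 kcal/mol, is higher than that for the hydrogen member, 17.2 kcal/mol.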